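`C[C@H:2]1[CH:4]=[C:6](F)[CH2:9][S:1]1(=O)=O>>C/[CH:2]=[CH:4]\[C:6](F)=[CH2:9].O=[S:1]=O`

`COc1ccc([C:6]2=[CH:4][C@H:2](C)[S:1](=O)(=O)[CH2:9]2)cc1>>COc1ccc([C:6](/[CH:4]=[CH:2]\C)=[CH2:9])cc1.O=[S:1]=O`

The two reactions drawn here belong to one class: read from left to right, each is a cheletropic loss of sulfur dioxide from a 3-sulfolene to a diene.

Both reactions start from the same core: a five-membered ring of S1, C2, C4, C6 and C9, with two oxygens on the sulfur S1, a double bond between C4 and C6, and a methyl group on C2. C9 is a plain ring methylene. In the fluoro member and the 4-methoxyphenyl member alike, the ring opens at the sulfur: C2-S1 breaks and C9-S1 breaks, and S1 leaves with its two oxygens as sulfur dioxide. No bond forms between atoms that were apart. The carbons reshuffle the bonds they already have: C2-C4 rises to a double bond, C6-C9 rises to a double bond, and C4-C6 drops to a single bond. The four carbons C2, C4, C6 and C9 come away as an open-chain diene, with the methyl group on C2 and C9 as the methylene end.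

The one group that differs stands on C6: a fluorine atom in the fluoro member, a 4-methoxyphenyl group in the 4-methoxyphenyl member. C6 has no bond to S1, but it sits in the reacting chain, right next to C9, which does. The group stays on C6 in the diene, and each reaction gives its own substituted diene plus sulfur dioxide.

Each structure is the one optimised at B3LYP-D3(BJ)/def2-SVP, whatever the level of its energy; which barrier is the lower is said only for gaps over 1.0 kcal/mol; for either member a barrier is the height above the reactant at its lowest located minimum; all barriers here are electronic energies in the gas phase.

At M06-2X/def2-TZVP the calculation gives 34.1 kcal/mol for the fluoro member and 36.5 kcal/mol for the 4-methoxyphenyl member, a gap of 2.4 kcal/mol with the fluoro member as the lower.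

At ωB97M-V/def2-TZVP, the fluoro member has a barrier of 36.2 kcal/mol and the 4-methoxyphenyl member one of 38.6 kcal/mol; the fluoro member's is the lower by 2.4 kcal/mol.

The barriers move by +2.1 kcal/mol for the fluoro member and by +2.1 kcal/mol for the 4-methoxyphenyl member between M06-2X/def2-TZVP and ωB97M-V/def2-TZVP; the gap, the 4-methoxyphenyl member's barrier less the fluoro member's, stays at +2.4 kcal/mol: no move, to the tenth.

Across 397 counted pairs of 293 reactions in this class, a single barrier moves by a median of 2.1 kcal/mol, the gap of a pair by a median of 0.2 kcal/mol, signs left aside; eight of ten gaps keep within 0.4 kcal/mol; the order that is called at M06-2X/def2-TZVP, in 240 pairs, stands at ωB97M-V/def2-TZVP in 227, is turned round in none and is too close to call in 13; this pair is among those counted.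

Where a further pair of the class comes in, the gap at ωB97M-V/def2-TZVP is usually found within 0.4 kcal/mol of the gap at M06-2X/def2-TZVP; a barrier by itself moves by 2.1 kcal/mol in the median, at least twice as far as a gap (0.2 kcal/mol); the 0.4 kcal/mol comes from the spread of the gaps' moves and holds nothing of the error of either level.

The gap of this pair moves by 0.0 kcal/mol, which lies within the 0.4 kcal/mol of eight in ten; and the order stands: the lower barrier is the fluoro member's at M06-2X/def2-TZVP and at ωB97M-V/def2-TZVP.

How often such an estimate holds was counted on some computed cases of the class; for further cases it may hold less often.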